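How high is the barrier for this step, and what does each level of theory give for it?

Start with what stands on the atoms that react. The five-membered ring of `CO[C:2]1=[CH:8]C[CH:4]=[CH:5]1` has a methoxy group on C2 and two double bonds, C8-C2 and C5-C4, joined through C2-C5; a methylene carbon links C8 and C4. C8 therefore sits right next to the carbon with the methoxy group, and C4 has C5, which carries a hydrogen, beside it. In `FC(F)[CH:3]=[O:9]`, C3 bears a difluoromethyl group and a hydrogen and is double-bonded to O9. The drawn product is `CO[C:2]1=[CH:5][C@@H:4]2C[C@H:8]1[C@@H:3](C(F)F)[O:9]2`.

Lay the two sides against each other. Two bonds form, C8-C3 and C4-O9. C3-O9 drops to a single bond, C8-C2 and C5-C4 each drop to a single bond, and C2-C5 rises to a double bond. The step drawn here, read from left to right, is a hetero-Diels-Alder reaction of a diene with a heterodienophile.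

At the saddle point the reacting atoms form a ring of six atoms, and the shape is exo, with difluoromethyl as the reference group. The saddle point and the minima on both sides were optimised at B3LYP-D3(BJ)/def2-SVP, and every other level below is a single point on those geometries.

So how high is it? To keep the numbers straight, unless the sentence names something else, read every energy as electronic energy at B3LYP-D3(BJ)/def2-SVP in the gas phase and every barrier as measured from the separated molecules. The calculation arrives at a barrier that comes to 3.8 kcal/mol above the separated molecules, in electronic energy at B3LYP-D3(BJ)/def2-SVP in the gas phase. Alongside it stands a reaction energy of -18.5 kcal/mol between the separate, relaxed molecules of the two sides, in electronic energy at B3LYP-D3(BJ)/def2-SVP in the gas phase.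

Now keep the functional and swap the basis set: what does B3LYP-D3(BJ)/6-31G(d) give? The saddle point there has a barrier that comes to 2.7 kcal/mol above the separated molecules, in electronic energy at B3LYP-D3(BJ)/6-31G(d)//B3LYP-D3(BJ)/def2-SVP in the gas phase. The two sides of the step stand at a reaction energy of -19.3 kcal/mol between the separate, relaxed molecules of the two sides, in electronic energy at B3LYP-D3(BJ)/6-31G(d)//B3LYP-D3(BJ)/def2-SVP in the gas phase.

Hold that basis set and turn to B3LYP/6-31G(d). Here the step has a barrier that comes to 10.1 kcal/mol above the separated molecules, in electronic energy at B3LYP/6-31G(d)//B3LYP-D3(BJ)/def2-SVP in the gas phase. Set against B3LYP-D3(BJ)/def2-SVP, B3LYP/6-31G(d)//B3LYP-D3(BJ)/def2-SVP raises the barrier, counted from the separated molecules, by 6.3 kcal/mol; both barriers are in electronic energy in the gas phase. Its two sides stand at a reaction energy of -12.9 kcal/mol between the separate, relaxed molecules of the two sides, in electronic energy at B3LYP/6-31G(d)//B3LYP-D3(BJ)/def2-SVP in the gas phase.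

What about M06-2X/6-31G(d)? This time we read a barrier that comes to 5.0 kcal/mol above the separated molecules, in electronic energy at M06-2X/6-31G(d)//B3LYP-D3(BJ)/def2-SVP in the gas phase. Next to it comes a reaction energy of -25.5 kcal/mol between the separate, relaxed molecules of the two sides, in electronic energy at M06-2X/6-31G(d)//B3LYP-D3(BJ)/def2-SVP in the gas phase. Set against B3LYP-D3(BJ)/def2-SVP, M06-2X/6-31G(d)//B3LYP-D3(BJ)/def2-SVP raises the barrier, counted from the separated molecules, by 1.2 kcal/mol; both barriers are in electronic energy in the gas phase.

One level remains, with another functional and another basis set at once, ωB97M-V/def2-TZVP. For it the calculation has a barrier that comes to 9.0 kcal/mol above the separated molecules, in electronic energy at ωB97M-V/def2-TZVP//B3LYP-D3(BJ)/def2-SVP in the gas phase. The step there carries a reaction energy of -20.0 kcal/mol between the separate, relaxed molecules of the two sides, in electronic energy at ωB97M-V/def2-TZVP//B3LYP-D3(BJ)/def2-SVP in the gas phase. Set against B3LYP-D3(BJ)/def2-SVP, ωB97M-V/def2-TZVP//B3LYP-D3(BJ)/def2-SVP raises the barrier, counted from the separated molecules, by 5.2 kcal/mol; both barriers are in electronic energy in the gas phase.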